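Read as drawn, the reaction is `C=[C:4]1C[CH:7]1[C:6](=[O:3])[NH2:8]>>C=[C:4](C[CH:7]=[C:6]=[O:3])[NH2:8]`: in the reactant a carboxamide group sits on the ring carbon C7, and the neighbouring ring carbon C4 bears an exocyclic methylene group. What changes in this step is this: a carbon-nitrogen bond forms, a carbon-carbon bond breaks, a carbon-nitrogen bond breaks and a carbon-carbon single bond becomes a double bond; the class of this step holds steps that start from one molecule, taken from two public data sets and computed anew, that share one pattern of such changes with it. The sorting looks at the changing bonds and at which of them share an atom, at nothing beyond in the molecule; the members hold up to 10 non-hydrogen atoms. The reactant is a methylenecyclopropane, its three-membered ring made of C4, C7 and one unlabelled methylene carbon. Besides its two ring bonds, C7 carries one hydrogen and the amide carbon C6. C6 bears the carbonyl oxygen O3 and the amino nitrogen N8, and N8 carries two hydrogens. C4 bears no hydrogen. The ring bond C7-C4 breaks, and with it the three-membered ring is lost. C6-N8 breaks as well, and the new bond C4-N8 forms. C7-C6 rises to a double bond. At the saddle point the atoms C4, C7, C6 and N8 form a ring of four atoms, with O3 outside it. The product is an open chain that ends in a ketene unit made of C7, C6 and O3; C4 now bears the amino group, and the former ring methylene carbon links C4 to C7. Measured from the minimum at the reactant end of the path, the two barriers share one level, B3LYP-D3(BJ)/def2-SVP, which also gave geometries and harmonic frequencies; the gas counts as ideal, 1 atm, 298.15 K; in this class one molecule passes through the saddle point. To reach a free energy of activation the electronic barrier is corrected for zero-point energy, for thermal enthalpy and, through minus the temperature times its change, for entropy. A correction of -1.1 kcal/mol leads from this step's barrier of 62.7 kcal/mol in electronic energy to 61.6 kcal/mol in free energy. Four in five of 387 counted steps of the class show a correction from -3.4 kcal/mol to -0.8 kcal/mol, median -1.9 kcal/mol; this step's correction lies inside that range. A margin of 1.5 kcal/mol around the electronic barrier less 1.9 kcal/mol took in at least four in five of these steps: keep it for a further step. Tried on this step: 62.7 kcal/mol with 1.9 kcal/mol taken off comes to 60.8 kcal/mol; the calculation gives 61.6 kcal/mol: 0.8 kcal/mol off, inside the margin.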